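On the left-hand side of `CC(C)[C@H:3](C)[CH2:2][N+:9](C)(C)[O-:7]>>CC(C)[C:3](C)=[CH2:2].C[N:9](C)[OH:7]`, C3 carries a methyl group, an isopropyl group and H3, and its neighbour C2 is a methylene carbon bonded to N9. As drawn, from left to right, this step is a Cope elimination. In the reactant, N9 bears two methyl groups and O7. N9 has a formal positive charge and O7 a formal negative charge, and the molecule is an amine oxide with no net charge. C3 is a stereocentre as drawn. The right-hand side has two neutral molecules. One is an alkene, in which C2 is a terminal methylene carbon and C3 bears the methyl and isopropyl groups, with no stereocentre at C3. The other is dimethylhydroxylamine, in which N9 is uncharged and is bonded to two methyl groups and O7. H3-O7 is the new bond. H3-C3 breaks, and C2-N9 breaks in the same step. H3 passes from C3 to O7, and O7 is the atom bonded to N9 on both sides. C3-C2 rises to a double bond. The two atoms lost from the carbon chain, H3 and N9, stand on neighbouring carbons in the reactant. By reaction energy is meant the difference between the separate, relaxed molecules of the two sides; one set of geometries, optimised at B3LYP-D3(BJ)/def2-SVP, serves both levels; the energies are electronic, in the gas phase. From B3LYP-D3(BJ)/def2-SVP to B3LYP-D3(BJ)/def2-TZVP this step's reaction energy goes from 3.3 kcal/mol to -0.1 kcal/mol: the reaction energy shifts by -3.4 kcal/mol; the reaction energy's sign turns between the two levels. For this class (61 counted steps), the median shift is -3.0 kcal/mol, with eight of ten between -4.3 kcal/mol and -2.0 kcal/mol; this step is among those counted and lies inside that span. For a further step of this class, the reaction energy at B3LYP-D3(BJ)/def2-TZVP is estimated as the one at B3LYP-D3(BJ)/def2-SVP less 3.0 kcal/mol, with a margin of 1.3 kcal/mol (how far that span reaches from its median); what the margin covers is the shift's spread among the counted steps, not the error of either level. On this step: 3.3 kcal/mol less 3.0 kcal/mol gives 0.3 kcal/mol; the calculation at B3LYP-D3(BJ)/def2-TZVP has -0.1 kcal/mol, a gap of 0.4 kcal/mol, inside the margin. B3LYP-D3(BJ)/def2-TZVP puts this step's reaction energy too low: on the same geometries ωB97M-V/def2-TZVP gives +3.2 kcal/mol. In electronic energy the step is therefore uphill, not downhill.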